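What sits on the reacting atoms? Look at the drawing: `C/[CH:6]=[CH:7]/[CH:4]=[CH2:3].FC[CH:2]=[O:8]>>C[C@@H:6]1[CH:7]=[CH:4][CH2:3][O:8][C@@H:2]1CF`. C6 carries a methyl group, and C3 is a bare methylene end. C2 is the carbonyl carbon, double-bonded to O8, and it carries the fluoromethyl group. Which bonds must change? Two bonds form, C6-C2 and C3-O8. C7-C4 rises to a double bond, while C6-C7, C4-C3 and C2-O8 each drop to a single bond. The reacting atoms form a ring of six atoms at the endo transition state.

The step drawn here, read from left to right, is a hetero-Diels-Alder reaction of a diene with a heterodienophile.

What would you expect from these structures? The forecaster reasoned that this carbonyl should be a poor partner for a simple diene because its pi bond is strong. It expected the fluoromethyl group to help only weakly. It expected the methyl on C6 to help slightly and to cost something at that same carbon. The diene should also have to pay for reaching its reactive conformation. The forecaster concluded that the barrier should lie clearly above that of an activated ring closure made of carbons alone.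

The forecaster reasoned that new single bonds should replace pi bonds and release energy. It expected a smaller net gain than with carbon alone because the lost carbonyl pi bond is strong. It also expected the neighbouring methyl and fluoromethyl groups to temper that release slightly.

Now for the numbers: unless something else is named, barriers are counted from the separated molecules and given in electronic energy, in the gas phase, at ωB97M-V/def2-TZVP//B3LYP-D3(BJ)/def2-SVP. How high is the climb? The calculation gives a barrier of 23.3 kcal/mol at ωB97M-V/def2-TZVP//B3LYP-D3(BJ)/def2-SVP in the gas phase, in electronic energy, above the separated molecules. The blind forecast of 28.0 kcal/mol for the barrier in electronic energy above the separated molecules at ωB97M-V/def2-TZVP//B3LYP-D3(BJ)/def2-SVP in the gas phase was 4.7 kcal/mol too high.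

What happens to this figure as you change the kind of energy? With zero-point energy you arrive at a barrier of 26.2 kcal/mol at ωB97M-V/def2-TZVP//B3LYP-D3(BJ)/def2-SVP in the gas phase, in electronic energy with zero-point energy, above the separated molecules. Move on to enthalpy and you find a barrier of 24.8 kcal/mol at ωB97M-V/def2-TZVP//B3LYP-D3(BJ)/def2-SVP in the gas phase, in enthalpy, above the separated molecules.

The free energy of activation is the gap in free energy between the saddle point and the starting molecules, the quantity on which a rate constant depends. The harmonic treatment yields a barrier of 39.8 kcal/mol at ωB97M-V/def2-TZVP//B3LYP-D3(BJ)/def2-SVP in the gas phase, in free energy (harmonic, 1 atm), above the separated molecules. Treat the low modes after Grimme and you read a barrier of 39.9 kcal/mol at ωB97M-V/def2-TZVP//B3LYP-D3(BJ)/def2-SVP in the gas phase, in free energy (low modes after Grimme, 1 atm), above the separated molecules. What about the standard state? The harmonic treatment then comes to a barrier of 37.9 kcal/mol at ωB97M-V/def2-TZVP//B3LYP-D3(BJ)/def2-SVP in the gas phase, in free energy (harmonic, 1 M), above the separated molecules. The Grimme treatment stands at a barrier of 38.0 kcal/mol at ωB97M-V/def2-TZVP//B3LYP-D3(BJ)/def2-SVP in the gas phase, in free energy (low modes after Grimme, 1 M), above the separated molecules.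

Where does the step lead?

The path ends with a reaction energy of -23.4 kcal/mol at ωB97M-V/def2-TZVP//B3LYP-D3(BJ)/def2-SVP in the gas phase, in electronic energy, between the minima at the two ends of the path.

The geometry level shows a reaction energy of -21.8 kcal/mol at B3LYP-D3(BJ)/def2-SVP in the gas phase, in electronic energy, between the minima at the two ends of the path.

The separated species give a reaction energy of -28.2 kcal/mol at ωB97M-V/def2-TZVP//B3LYP-D3(BJ)/def2-SVP in the gas phase, in electronic energy, between the separate, relaxed molecules of the two sides.

The blind forecast of -20.0 kcal/mol for the reaction energy in electronic energy between the separate, relaxed molecules of the two sides at ωB97M-V/def2-TZVP//B3LYP-D3(BJ)/def2-SVP in the gas phase was 8.2 kcal/mol too high.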